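On the alkyne `FC(F)(F)c1cccc(C[C:3]#[CH:2])c1`, C3 carries a methylene group that leads to a benzene ring bearing a trifluoromethyl group, while C2 carries only hydrogen. In the partner `[CH:8]#[N+:1][NH-:6]`, C8 and N6 each carry one hydrogen, and N1 stands between them with the positive charge. The negative charge is drawn on N6.

What happens between them? The reaction as drawn is `[CH:8]#[N+:1][NH-:6].FC(F)(F)c1cccc(C[C:3]#[CH:2])c1>>FC(F)(F)c1cccc(C[c:3]2[cH:8][n:1][nH:6][cH:2]2)c1`.

As drawn, from left to right, this step is a 1,3-dipolar cycloaddition of a nitrile imine to an alkyne.

Which bonds are new? C8-C3 forms and N6-C2 forms. The product ring holds five atoms: C3, C8, N1, N6 and C2.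

How high should the barrier be, and how much energy should the step release? The forecaster reasoned that the small parent nitrile imine and a terminal alkyne should react readily. It judged the pairing of C8 with C3 to be the less favoured orientation, which would add a penalty to the barrier. The forecaster reasoned that two pi bonds would become two sigma bonds. It expected further energy release from the new ring and from the end of the nitrile imine's high-energy character.

So what does the saddle point cost? Unless something else is named, an energy here is an electronic energy at ωB97M-V/def2-TZVP on geometries from B3LYP-D3(BJ)/def2-SVP in the gas phase and a barrier is counted from the separated molecules. The calculation gives an 8.6 kcal/mol barrier at ωB97M-V/def2-TZVP//B3LYP-D3(BJ)/def2-SVP in the gas phase, in electronic energy, above the separated molecules. Concerning the height of the saddle point, the blind forecast of 12.0 kcal/mol for the barrier in electronic energy above the separated molecules at ωB97M-V/def2-TZVP//B3LYP-D3(BJ)/def2-SVP in the gas phase lies 3.4 kcal/mol over the calculated value.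

Does that number stay put in other kinds of energy? First on the ladder comes a 9.9 kcal/mol barrier at ωB97M-V/def2-TZVP//B3LYP-D3(BJ)/def2-SVP in the gas phase, in electronic energy with zero-point energy, above the separated molecules. The enthalpy of activation is the enthalpy difference between the saddle point and its starting point: electronic energy plus zero-point energy, plus the thermal energy of the molecules and the pressure-volume term. The next rung holds a 9.3 kcal/mol barrier at ωB97M-V/def2-TZVP//B3LYP-D3(BJ)/def2-SVP in the gas phase, in enthalpy, above the separated molecules.

Free energy changes the picture. Here the ladder reaches a 21.5 kcal/mol barrier at ωB97M-V/def2-TZVP//B3LYP-D3(BJ)/def2-SVP in the gas phase, in free energy (harmonic, 1 atm), above the separated molecules. A second treatment of the low modes brings a 22.1 kcal/mol barrier at ωB97M-V/def2-TZVP//B3LYP-D3(BJ)/def2-SVP in the gas phase, in free energy (low modes after Grimme, 1 atm), above the separated molecules. The other standard state brings a 19.6 kcal/mol barrier at ωB97M-V/def2-TZVP//B3LYP-D3(BJ)/def2-SVP in the gas phase, in free energy (harmonic, 1 M), above the separated molecules. With both changes in place, the saddle point stands at a 20.2 kcal/mol barrier at ωB97M-V/def2-TZVP//B3LYP-D3(BJ)/def2-SVP in the gas phase, in free energy (low modes after Grimme, 1 M), above the separated molecules.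

Where does the step lead? The step delivers a reaction energy of -106.1 kcal/mol at ωB97M-V/def2-TZVP//B3LYP-D3(BJ)/def2-SVP in the gas phase, in electronic energy, between the minima at the two ends of the path. It also shows a reaction energy of -104.2 kcal/mol at B3LYP-D3(BJ)/def2-SVP in the gas phase, in electronic energy, between the minima at the two ends of the path. The path yields a reaction energy of -110.2 kcal/mol at ωB97M-V/def2-TZVP//B3LYP-D3(BJ)/def2-SVP in the gas phase, in electronic energy, between the separate, relaxed molecules of the two sides. The blind forecast of -80.0 kcal/mol for the reaction energy in electronic energy between the separate, relaxed molecules of the two sides at ωB97M-V/def2-TZVP//B3LYP-D3(BJ)/def2-SVP in the gas phase lies 30.2 kcal/mol over the calculated value.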